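Which bonds have to be made and broken in `COC(=O)[c:7]1[n:4][n:1][cH:10][n:9][n:11]1.CC(C)(C)[C:2]#[CH:5]>>COC(=O)[C@:7]12[N:4]=[N:1][C@H:10]([N:9]=[N:11]1)[C:2](C(C)(C)C)=[CH:5]2`? As drawn, from left to right, this step is a Diels-Alder reaction of an azine with an alkyne. The azine, `COC(=O)[c:7]1[n:4][n:1][cH:10][n:9][n:11]1`, is a six-membered ring of four nitrogens and two carbons, with the nitrogens in two adjacent pairs and the carbons opposite each other. On that ring, C7 carries the methyl ester group and C10 carries one hydrogen. The alkyne, `[CH:5]#[C:2]C(C)(C)C`, holds its triple bond between C5, which carries one hydrogen, and C2, which carries the tert-butyl group. Two bonds form, C7-C5 and C10-C2, and the drawing has none that breaks. Inside the azine ring, C7-N4 drops to a single bond, C7-N11 drops to a single bond, N1-C10 drops to a single bond and N9-C10 drops to a single bond. N4-N1 rises to a double bond and N11-N9 rises to a double bond. C5-C2 drops to a double bond. The product, `COC(=O)[C@:7]12[CH:5]=[C:2](C(C)(C)C)[C@H:10]([N:1]=[N:4]1)[N:9]=[N:11]2`, is a bicycle with two bridgeheads, C7 and C10, tied by three two-atom bridges: N4 and N1, N11 and N9, C5 and C2. C7 now has four neighbours: the ester carbon, N4, N11 and C5. C10 has N1, N9, C2 and its hydrogen. The structures are the gas-phase ones throughout, and a solvent model is laid on them in single-point calculations; all barriers rest on electronic energies from B3LYP-D3(BJ)/def2-SVP; barriers are heights above the separated molecules. This step has a barrier of 13.4 kcal/mol in a conductor-like polarizable continuum model of acetonitrile and one of 15.7 kcal/mol in the SMD (solvation model based on density) continuum model of acetonitrile; the shift with the change of model is +2.3 kcal/mol. Among the steps counted for the class, 57 in all, the shifts centre on a median of +2.0 kcal/mol, with eight of ten inside +1.4 kcal/mol to +2.5 kcal/mol; this step, itself counted, lies within that span. When a further step of the class is taken up, add 2.0 kcal/mol to the value in the conductor-like model of acetonitrile, and the result estimates that step's barrier in the SMD model of acetonitrile, the margin being 0.6 kcal/mol (so far does the span reach from its median); no error of a continuum model is in that margin, only the spread of the shift. Taking this step as the case, 13.4 kcal/mol plus 2.0 kcal/mol is 15.4 kcal/mol; the barrier computed in the SMD model of acetonitrile is 15.7 kcal/mol, and that leaves 0.3 kcal/mol, inside the margin; with nothing added the gap would be 2.3 kcal/mol.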